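Start with what is drawn. The first partner, `C=[CH:5][N:6](C)O`, is a vinyl group whose inner carbon C5 sits on the nitrogen N6, and N6 also carries a methyl group and a hydroxyl group. The second partner, `N[CH:7]=[CH2:9]`, is a plain alkene with an amino group on C7 and an unsubstituted methylene end at C9. In the product, `C=[CH:5][C@H:7](N)[CH2:9][N:6](C)O`, C5 is attached to C7 and N6 is attached to C9. So C5-C7 forms, N6-C9 forms, and N6-C5 breaks, while C7-C9 drops to a single bond. The vinyl group stays a vinyl group throughout, as drawn. The reacting atoms C5, C7, C9 and N6 form a ring of four atoms at the transition state.

What would one say from the drawings alone? The forecaster reasoned that a four-centre ring of this kind is an unfavourable way to swap bonds thermally, and it reasoned that the amino group would relieve this only in part. The climb was therefore expected to be costly. The forecaster argued that the amino lone pair would support positive character growing at C7, so that the carbon-carbon bond should develop ahead of the new carbon-nitrogen bond, but this runs the usual rule backwards, since such a charge grows at C7 when the enamine bonds first through C9. The forecaster pictured N6 coming away from C5 while that carbon-carbon bond was made, and it thought that N6 would swing across to C9 only afterwards. The path was thus expected to show two stages, and the transition state was expected to be central.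

Now to the calculation, with two conventions to fix. For the energies, energies are given in electronic energy at B3LYP-D3(BJ)/def2-SVP in the gas phase, unless something else is named, and a barrier is counted from the complex of the two partners. For the bonds, bond orders are Wiberg bond orders in the IAO basis.

The place to look is the top of the path, with an eye on the two new contacts and on the old nitrogen-carbon bond: at 36% of the stretch of the path in which the bonds change the electronic energy at B3LYP-D3(BJ)/def2-SVP in the gas phase is 61.7 kcal/mol above the complex of the two partners, with C5-C7 at 2.21 Å (bond order 0.31), N6-C9 at 1.71 Å (0.64), N6-C5 at 1.49 Å (0.93). At this summit the calculation finds a barrier of 61.7 kcal/mol in electronic energy above the complex of the two partners at B3LYP-D3(BJ)/def2-SVP in the gas phase. A second functional on the same geometry yields a barrier of 62.6 kcal/mol in electronic energy above the complex of the two partners at ωB97M-V/def2-TZVP//B3LYP-D3(BJ)/def2-SVP in the gas phase. On the height of the climb, the blind forecast of 48.0 kcal/mol for the barrier in electronic energy above the complex of the two partners at B3LYP-D3(BJ)/def2-SVP in the gas phase lies 13.7 kcal/mol under the calculated value. Regarding where the summit sits, the blind forecast that the transition state would be central does not hold: judged by how far the bond changes have come, the transition state is early.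

What is left to follow beyond the top is the departure of N6 from C5. As to its timing, along the path N6-C5 lags behind N6-C9. The forecast that N6 would come away from C5 first and reach C9 only afterwards does not hold. The carbon-carbon bond can be set against the same breaking bond: along the path C5-C7 changes before N6-C5. For the two forming bonds against each other, the blind forecast that C5-C7 would change before N6-C9 along the path has the numbers leaning against it: they put N6-C9 ahead, though not by enough on every measure for a firm call. The forecast that the path would run in two stages does not hold: the path runs in one stage.

The other place to look is the end of the stretch, where the same three distances show which atoms have become neighbours: at 100% of the stretch of the path in which the bonds change the electronic energy at B3LYP-D3(BJ)/def2-SVP in the gas phase is 17.5 kcal/mol above the complex of the two partners, with C5-C7 at 1.54 Å (bond order 0.99), N6-C9 at 1.44 Å (0.99), N6-C5 at 2.16 Å (0.11).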